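The step as drawn: `CO[B:5](OC)[CH2:7]/[CH:8]=[CH:9]/Cl.c1coc([CH:6]=[O:3])n1>>CO[B:5](OC)[O:3][C@H:6](c1ncco1)[C@H:9](Cl)[CH:8]=[CH2:7]`.

On first seeing the two structures, the forecaster reasoned that the Lewis-acidic boron B5 should take up the aldehyde oxygen O3 and that C9 should attack C6. The step drawn here, read from left to right, is an allylboration of an aldehyde. Partner A is `CO[B:5]([CH2:7]/[CH:8]=[CH:9]/Cl)OC`, which bears B5, C7, C8 and C9, and partner B is `[O:3]=[CH:6]c1ncco1`, which bears O3 and C6.

B5 carries two methoxy groups and is attached to the three-carbon chain through C7. The chain runs C7, C8, C9, with the double bond between C8 and C9 and a chlorine on C9. C6 is the aldehyde carbon, doubly bonded to O3 and attached to the oxazole ring. Across the step, C9-C6 forms, B5-O3 forms and C7-B5 breaks; C8-C7 rises to a double bond, while C9-C8 and O3-C6 each drop to a single bond. The reacting atoms B5, O3, C6, C9, C8 and C7 form a ring of six atoms, in the shape of a boat.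

The forecaster argued that the oxazole ring should make C6 more electrophilic. The two methoxy groups should dampen the Lewis acidity of boron somewhat, but boron should still be able to bind O3. The chlorine on C9 was thought to slow the carbon-carbon bond formation a little. The forecaster reasoned that a boat should carry a penalty on top of the intrinsic barrier. The forecaster judged that the barrier above the complex should come from setting those effects against that penalty.

For the ring bonds, the forecaster expected B5-O3 to run ahead of the carbon-carbon bond formation and to be close to a full dative bond. It reasoned that C7-B5 should stretch only modestly from its resting length and that C9-C6 should still be long. The forecaster concluded that the transition state should be central, neither clearly early nor clearly late.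

Turning to the calculation, what follows is electronic energy at ωB97M-V/def2-TZVP on geometries from B3LYP-D3(BJ)/def2-SVP in the gas phase wherever nothing else is named, with each barrier counted from the complex of the two partners. On the frontier orbitals of the two partners, the gap from the HOMO of partner A to the LUMO of partner B at B3LYP-D3(BJ)/def2-SVP, 4.1 eV, is smaller than the gap from the HOMO of partner B to the LUMO of partner A at B3LYP-D3(BJ)/def2-SVP, 7.9 eV. Seen from the separated molecules, the 58.7 kcal/mol of electronic energy to distort partner A, the 8.9 kcal/mol of electronic energy to distort partner B and the electronic interaction energy of -64.9 kcal/mol between them add up to the barrier of 2.7 kcal/mol in electronic energy above the separated molecules at B3LYP-D3(BJ)/def2-SVP in the gas phase. The climb at the centre of this story is a barrier in electronic energy above the complex of the two partners at ωB97M-V/def2-TZVP//B3LYP-D3(BJ)/def2-SVP in the gas phase that comes to 20.0 kcal/mol. The blind forecast of 22.0 kcal/mol for the barrier in electronic energy above the complex of the two partners at ωB97M-V/def2-TZVP//B3LYP-D3(BJ)/def2-SVP in the gas phase lies 2.0 kcal/mol over the calculated value and counts as a hit. Over the whole step the calculation has a -35.7 kcal/mol reaction energy in electronic energy between the minima at the two ends of the path at ωB97M-V/def2-TZVP//B3LYP-D3(BJ)/def2-SVP in the gas phase.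

Now for the geometry of the ring. The boron-oxygen contact comes to a B5-O3 distance of 1.48 Å at the transition state, against a B5-O3 distance of 1.37 Å at the product end of the path. The blind forecast of 1.62 Å for B5-O3 at the transition state is 0.14 Å longer than the calculated value and counts as a hit. The bond to boron on the chain side starts from a C7-B5 distance of 1.58 Å at the reactant end of the path and reaches a C7-B5 distance of 1.90 Å at the transition state. The forecast of 1.75 Å for C7-B5 is 0.15 Å shorter than the calculated value and counts as a hit. The carbon-carbon contact shows a C9-C6 distance of 2.40 Å, and its goal is a C9-C6 distance of 1.55 Å at the product end of the path.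

Distances alone leave open how far each bond has come, and bond orders speak to that. Here charges are IAO charges and bond orders are Wiberg bond orders in the IAO basis, at B3LYP-D3(BJ)/def2-SVP. In those terms, the bond order of C9-C6 at the transition state, 0.26, is smaller than that of B5-O3, 0.78. The bond to boron on the chain side shows a bond order of 0.51 for C7-B5 at the transition state. The bonds that change order show a bond order of 1.31 for C8-C7, a bond order of 1.51 for C9-C8 and a bond order of 1.32 for O3-C6. Counting the progress of each bond, B5-O3 has covered 73% of the way to its product bond order. Next, C7-B5 has covered 48% of the way to its product bond order. For the carbon-carbon bond, C9-C6 has covered 27% of the way to its product bond order. Across the ring, the three forming and breaking bonds have made 49% of their change in bond order on average, with a synchronicity of 0.76 at the transition state. The blind forecast that the transition state would be central holds: the transition state is central.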